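What can be read off the drawing before anything is computed? The reaction is `Br[C:6]([CH:1]=[CH2:9])=[CH2:8].C/[N:5]=[CH:2]/C1CCC1>>C[N:5]1[CH2:9][CH:1]=[C:6](Br)[CH2:8][C@@H:2]1C1CCC1`. The imine carbon C2 carries a cyclobutyl group and the imine nitrogen N5 carries a methyl group. A bromine stands on C6, which is bonded to the methylene end C8. C8-C2 forms and C9-N5 forms, closing a ring of six atoms. C2-N5 drops to a single bond, C8-C6 drops to a single bond, C1-C9 drops to a single bond and C6-C1 rises to a double bond.

As drawn, from left to right, this step is a hetero-Diels-Alder reaction of a diene with a heterodienophile.

What has to be known first is the height of the barrier. The forecaster reasoned that a neutral imine is a reluctant partner for this kind of cycloaddition. It argued that the orbital match with the diene would be mediocre when nitrogen carries neither a proton nor a Lewis acid. The bromine was expected to change the electronics very slightly. The forecaster concluded that the groups on C2 and N5 would add to the barrier. The diene should also have to pay for adopting its planar shape. And the energy of the whole step? The forecaster reasoned that two pi bonds become two sigma bonds, so the reaction should be firmly favourable. It thought the strong carbon-nitrogen pi bond would leave the balance short of the all-carbon case.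

A number answers only once its terms are fixed: unless the sentence names something else, read every energy as electronic energy at ωB97M-V/def2-TZVP on geometries from B3LYP-D3(BJ)/def2-SVP in the gas phase and every barrier as measured from the separated molecules. The exo saddle point then shows a barrier that comes to 21.1 kcal/mol in electronic energy above the separated molecules at ωB97M-V/def2-TZVP//B3LYP-D3(BJ)/def2-SVP in the gas phase. The blind forecast of 29.0 kcal/mol for the barrier in electronic energy above the separated molecules at ωB97M-V/def2-TZVP//B3LYP-D3(BJ)/def2-SVP in the gas phase proved 7.9 kcal/mol too high.

Is that the only barrier worth quoting? Zero-point energy brings a barrier that comes to 22.9 kcal/mol in electronic energy with zero-point energy above the separated molecules at ωB97M-V/def2-TZVP//B3LYP-D3(BJ)/def2-SVP in the gas phase. Enthalpy brings a barrier that comes to 22.2 kcal/mol in enthalpy above the separated molecules at ωB97M-V/def2-TZVP//B3LYP-D3(BJ)/def2-SVP in the gas phase. Harmonic free energy brings a barrier that comes to 36.4 kcal/mol in free energy (harmonic, 1 atm) above the separated molecules at ωB97M-V/def2-TZVP//B3LYP-D3(BJ)/def2-SVP in the gas phase.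

How much depends on the soft vibrations? The treatment of low modes after Grimme gives each vibration an entropy between that of a harmonic oscillator and that of a free rotor, the closer to the rotor the softer the vibration, while zero-point energy and enthalpy stay harmonic. Treated that way, the saddle point shows a barrier that comes to 37.1 kcal/mol in free energy (low modes after Grimme, 1 atm) above the separated molecules at ωB97M-V/def2-TZVP//B3LYP-D3(BJ)/def2-SVP in the gas phase.

What of the standard state? The harmonic treatment offers a barrier that comes to 34.5 kcal/mol in free energy (harmonic, 1 M) above the separated molecules at ωB97M-V/def2-TZVP//B3LYP-D3(BJ)/def2-SVP in the gas phase. The treatment after Grimme offers a barrier that comes to 35.2 kcal/mol in free energy (low modes after Grimme, 1 M) above the separated molecules at ωB97M-V/def2-TZVP//B3LYP-D3(BJ)/def2-SVP in the gas phase.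

Where does the step lead? The path's two ends show a reaction energy that comes to -32.4 kcal/mol in electronic energy between the minima at the two ends of the path at ωB97M-V/def2-TZVP//B3LYP-D3(BJ)/def2-SVP in the gas phase. The same ends also show a reaction energy that comes to -31.1 kcal/mol in electronic energy between the minima at the two ends of the path at B3LYP-D3(BJ)/def2-SVP in the gas phase. The two sides show a reaction energy that comes to -34.8 kcal/mol in electronic energy between the separate, relaxed molecules of the two sides at ωB97M-V/def2-TZVP//B3LYP-D3(BJ)/def2-SVP in the gas phase. The blind forecast of -31.0 kcal/mol for the reaction energy in electronic energy between the separate, relaxed molecules of the two sides at ωB97M-V/def2-TZVP//B3LYP-D3(BJ)/def2-SVP in the gas phase proved 3.8 kcal/mol too high.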